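Groups on the reacting atoms come first, and the drawing to read them from is `O=[C:2]1[C@@H:7]2C[C@@H](Cl)[C@@H:8]([CH:1]=[CH:3]2)[O:9]1>>O=[C:2]=[O:9].Cl[C@@H]1C[CH:7]=[CH:3][CH:1]=[CH:8]1`.

As drawn, from left to right, this step is a retro-Diels-Alder loss of carbon dioxide from the bicyclic adduct of a 2-pyrone and an alkene.

C2 is the carbonyl carbon of a lactone: it carries the exocyclic oxygen, has a single bond to the ring oxygen O9, and has its remaining bond to C7. C7 and C8 are the two bridgeheads of the bicycle, and each bears one hydrogen. C8 carries O9 and has the chlorine-bearing carbon as a neighbour. C7 has a methylene group as a neighbour, and that methylene group links to the chlorine-bearing carbon. The ring double bond joins C1 and C3, with C1 attached to C8 and C3 attached to C7.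

Two bonds break: C7-C2 breaks and C8-O9 breaks. C2 and O9 leave as carbon dioxide, in which O9-C2 rises to a double bond. In the chlorocyclohexadiene, C7-C3 rises to a double bond, C1-C8 rises to a double bond, and C3-C1 drops to a single bond.

The structures are the gas-phase ones throughout, and a solvent model is laid on them in single-point calculations; the level is B3LYP-D3(BJ)/def2-SVP throughout, and the kind of energy is electronic; as its zero a barrier has the reactant at its lowest located minimum. This step's barrier is 29.6 kcal/mol in a conductor-like polarizable continuum model of acetonitrile and 29.9 kcal/mol in the SMD (solvation model based on density) continuum model of acetonitrile; that makes a shift of +0.3 kcal/mol. In the class as counted, 400 steps, the median of the shifts is +0.3 kcal/mol, and +0.1 kcal/mol to +0.4 kcal/mol is the span of eight in ten; this step belongs to those counted and lies within that span. Turning to a further step of this class, the barrier in the conductor-like model of acetonitrile plus 0.3 kcal/mol serves as the estimate of the one in the SMD model of acetonitrile; that estimate has a margin of 0.2 kcal/mol (so far does the span reach from its median); such a margin leaves each model's own error aside; more than half of the median shift is margin here (0.2 kcal/mol of 0.3 kcal/mol): the direction carries to a further step, the size much less so. For the step at hand, 29.6 kcal/mol plus 0.3 kcal/mol gives 29.9 kcal/mol, the very value computed in the SMD model of acetonitrile, to the tenth; without the 0.3 kcal/mol of the rule the gap is 0.3 kcal/mol. On the same geometries the more reliable ωB97M-V/def2-TZVP puts this step's gas-phase barrier 7.3 kcal/mol higher than B3LYP-D3(BJ)/def2-SVP does.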